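In the reactant `C/[C:8](=[CH:3]/[C:2](CC#N)=[O:5])[O:7][Si:4](C)(C)C`, a trimethylsilyl group stands on O7: the silicon atom Si4 bears three methyl groups and this one oxygen. O7 is attached to C8, which also carries a methyl group and is joined by a double bond to C3. C3 bears one hydrogen and links C8 to C2, a carbonyl carbon whose oxygen is O5. The third substituent on C2 is a cyanomethyl group, a methylene carbon attached to the cyano group. O7, C8, C3, C2 and O5 make up an open chain of five atoms, with Si4 on O7 at one end and O5 bare at the other. The whole step, with the same labels on both sides, is `C/[C:8](=[CH:3]/[C:2](CC#N)=[O:5])[O:7][Si:4](C)(C)C>>C[C:8](/[CH:3]=[C:2](/CC#N)[O:5][Si:4](C)(C)C)=[O:7]`. As drawn, from left to right, this step is a 1,5-shift of a silyl group between the two oxygens of a silyl enol ether of a 1,3-dicarbonyl compound.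

Si4 changes its oxygen partner: O7-Si4 breaks and O5-Si4 forms. Along the chain, the double and single bonds trade places. C8-O7 rises to a double bond, and C2-C3 rises to a double bond. O5-C2 drops to a single bond, and C3-C8 drops to a single bond. The methyl group on C8, the hydrogen on C3, the cyanomethyl group on C2 and the three methyl groups on Si4 keep their places, and none of their bonds is on the list of changes. New in the product `C[C:8](/[CH:3]=[C:2](/CC#N)[O:5][Si:4](C)(C)C)=[O:7]` is the silicon-oxygen bond at O5: C2 now bears this silylated oxygen beside the cyanomethyl group and a double bond to C3, while C8 bears a carbonyl oxygen beside its methyl group.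

The geometries come from B3LYP-D3(BJ)/def2-SVP; the barriers, electronic energies in the gas phase, count from the reactant at its lowest located minimum. From B3LYP-D3(BJ)/def2-SVP to ωB97M-V/def2-TZVP this step's barrier goes from 12.1 kcal/mol to 12.1 kcal/mol: by 0.0 kcal/mol. Of its class 96 steps are computed alike: for them that move has a median of +0.1 kcal/mol, and eight of ten lie between -0.4 kcal/mol and +0.6 kcal/mol: this step lies inside that span. A small median move, +0.1 kcal/mol: what counts on a next step of this class computed alike is the allowance, 0.5 kcal/mol around the barrier at B3LYP-D3(BJ)/def2-SVP with the median added: it held in eight of ten or more of these steps. This step's own sum, 12.2 kcal/mol, misses its barrier at ωB97M-V/def2-TZVP by 0.1 kcal/mol: within the allowance; with nothing added the two barriers lie 0.0 kcal/mol apart; this step is itself among the 96 steps counted.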